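Which bonds have to be made and broken in `C/[N+:5]([CH2-:2])=[CH:3]\C#N.CN(C)[CH:4]=[CH2:7]>>CN(C)[C@@H:4]1[C@@H:3](C#N)[N:5](C)[CH2:2][CH2:7]1`, and what does the calculation give for the barrier of this step?

The step drawn here, read from left to right, is a 1,3-dipolar cycloaddition of an azomethine ylide to an alkene.

Two bonds have to be made: C3-C4 and C2-C7. None has to be broken outright. C4-C7 drops to a single bond, and the carbon-nitrogen double bond of the ylide is a single bond in the product.

Take the ylide, `C/[N+:5]([CH2-:2])=[CH:3]\C#N`, from its centre outward. N5 carries the formal positive charge and a methyl group. It is joined by a single bond to C2, a methylene carbon with the formal negative charge, and by a double bond to C3. C3 bears one hydrogen and the cyano group. C2 and C3 are the two ends of the ylide, with N5 between them.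

The alkene, `CN(C)[CH:4]=[CH2:7]`, has two reacting carbons of its own. C4 bears one hydrogen and the dimethylamino group, and C7 is a methylene end with two hydrogens. The new bonds pair the ends in one way: C3 meets C4, and C2 meets C7. The transition state of this step has the exo shape.

The product, `CN(C)[C@@H:4]1[C@@H:3](C#N)[N:5](C)[CH2:2][CH2:7]1`, is a pyrrolidine, a five-membered ring of N5, C2, C7, C4 and C3. The cyano group on C3 and the dimethylamino group on C4 now stand on neighbouring ring carbons, both drawn as stereocentres, and the formal charges are gone.

The geometries come from B3LYP-D3(BJ)/def2-SVP; the barriers, electronic energies in the gas phase, count from the complex of the two partners. Counted from the separated molecules this step's barrier at B3LYP/def2-SVP is 8.2 kcal/mol: the two first bind to a complex 1.6 kcal/mol below them, and it is from that complex that the climb to the saddle point starts; so the barriers here count from it. Keep basis-set superposition in mind: with a double-zeta basis, partners that sit close use each other's basis functions, so the complex and the saddle point both come out a few kcal/mol too low relative to the separated molecules. At B3LYP/def2-SVP this step's barrier is 9.8 kcal/mol, at B3LYP-D3(BJ)/def2-SVP 7.8 kcal/mol: a move by -2.0 kcal/mol. Eight of ten of the 308 steps of its class computed alike show a move between -3.2 kcal/mol and -1.3 kcal/mol, with a median of -2.1 kcal/mol: this step lies inside that span. In eight of ten or more of these steps the class's median, added to the barrier at B3LYP/def2-SVP, gave the barrier at B3LYP-D3(BJ)/def2-SVP to within 1.1 kcal/mol: on a next step of the class computed alike allow for that much. On this step itself 9.8 kcal/mol with the median added gives 7.7 kcal/mol, 0.1 kcal/mol from the 7.8 kcal/mol at B3LYP-D3(BJ)/def2-SVP: within that allowance; without the median added the miss is 2.0 kcal/mol; this step is itself among the 308 steps counted.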